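Before any number, what do the drawn structures say? The two members are `[CH2:10]=[CH:7]/[C:4](C)=[CH:8]\[CH:11]=[CH:1]/[CH3:6]`, with a methyl group on C4, and `[CH2:10]=[CH:7]/[C:4](=[CH:8]\[CH:11]=[CH:1]/[CH3:6])c1ccc(O)cc1`, with a 4-hydroxyphenyl group on C4. Everything else is shared. In each, a chain of seven carbons runs C6, C1, C11, C8, C4, C7, C10, and H6 sits on the terminal C6. The step carries H6 across to the other terminus: H6-C10 forms and H6-C6 breaks. Along the chain, C6-C1, C11-C8 and C4-C7 each rise to a double bond, while C1-C11, C8-C4 and C7-C10 each drop to a single bond.

Where does the change sit? Neither atom that gains or loses H6 carries the group. C4 makes and breaks no bond of its own, though two of its chain bonds change order. It lies two bonds from C10 and four bonds from C6.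

What could a group do from there? The forecaster pictured the transition state as the point where the chain would be most delocalized. It reasoned that methyl would merely mark the baseline. It expected an aryl ring on an internal carbon to share that delocalized density. The forecaster thought the para-hydroxy group should make the ring a better donor. It also expected some of that gain to be lost to twisting of the ring. The forecaster judged that the electronic gain should outweigh the twisting, and that the 4-hydroxyphenyl member would have the lower barrier. It also guessed a figure for the gap between the two barriers.

What follows is electronic energy at ωB97M-V/def2-TZVP on geometries from B3LYP-D3(BJ)/def2-SVP in the gas phase wherever nothing else is named, with each barrier counted from the reactant at its lowest located minimum. On the order of the two barriers, the blind forecast that the 4-hydroxyphenyl member would have the lower barrier holds: the barrier in electronic energy above the reactant at its lowest located minimum at ωB97M-V/def2-TZVP//B3LYP-D3(BJ)/def2-SVP in the gas phase for the methyl member, 30.2 kcal/mol, is higher than that for the 4-hydroxyphenyl member, 27.8 kcal/mol. The blind forecast of 1.5 kcal/mol for the gap by which the 4-hydroxyphenyl member would lie below the other, both barriers taken in electronic energy above the reactant at its lowest located minimum at ωB97M-V/def2-TZVP//B3LYP-D3(BJ)/def2-SVP in the gas phase, came out 0.9 kcal/mol too small, which counts as a hit. What is the effect in one figure, then? The barrier in electronic energy above the reactant at its lowest located minimum at ωB97M-V/def2-TZVP//B3LYP-D3(BJ)/def2-SVP in the gas phase of the methyl member lies 2.4 kcal/mol above that of the 4-hydroxyphenyl member.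

The next thing to know is what a group two bonds from C10 does to the moving hydrogen. The terms need fixing here: charges are IAO charges and bond orders are Wiberg bond orders in the IAO basis, at B3LYP-D3(BJ)/def2-SVP. Do H6-C10 and H6-C6 stay in balance in each member? At the transition state of the methyl member, H6-C6 and H6-C10 are about equally far along, and H6-C6 and H6-C10 are about equally far along at the transition state of the 4-hydroxyphenyl member. And where on the path does the saddle point stand? The transition state is central in both members.

What of the progress of the two bonds, the charges on the atoms that handle the hydrogen, and the evenness of the change? The two members are about the same in the mean share of their change in bond order that the two forming and breaking bonds have made, the charge on H6, the charge on C6, the charge on C10 and the synchronicity, all at the transition state.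

Where does the step end, measured from each reactant? The reaction energy in electronic energy between the separate, relaxed molecules of the two sides at ωB97M-V/def2-TZVP//B3LYP-D3(BJ)/def2-SVP in the gas phase for the methyl member, 3.4 kcal/mol, is higher than that for the 4-hydroxyphenyl member, 1.0 kcal/mol.

One check remains: what barriers does the level of the geometries give on its own? The barrier in electronic energy above the reactant at its lowest located minimum at B3LYP-D3(BJ)/def2-SVP in the gas phase for the 4-hydroxyphenyl member, 21.8 kcal/mol, is lower than that for the methyl member, 24.3 kcal/mol.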